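On the board we have `C[CH:4]=[N+:6]=[N-:8].C/[CH:1]=[N:2]/c1ccc(Cl)cc1>>C[C@@H:4]1[N:6]=[N:8][N:2](c2ccc(Cl)cc2)[C@@H:1]1C`, and the bonds to make are C4-C1 and N8-N2. On the other side of the ledger, C4-N6 drops to a single bond and C1-N2 drops to a single bond. N6 and N8 stay joined, and the product as drawn has a double bond between them. That product holds a ring of five atoms.

As drawn, from left to right, this step is a 1,3-dipolar cycloaddition of a diazo compound to an imine.

Partner A is `C[CH:4]=[N+:6]=[N-:8]`, which bears C4, N6 and N8, and partner B is `C/[CH:1]=[N:2]/c1ccc(Cl)cc1`, which bears C1 and N2. Now let us look at what sits on the reacting atoms. C4 carries a methyl group and a hydrogen, C1 carries a methyl group and a hydrogen, and N2 carries the chlorophenyl ring. So we have questions to put. Do the two new bonds grow in step, or does one run ahead? Which partner gives electrons? What does it cost to bend each partner into shape?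

Before we look at the saddle point, we fix our terms: by bond order is meant the Wiberg bond order in the IAO basis, by charge the IAO charge, at B3LYP-D3(BJ)/def2-SVP. The optimised structure has C4-C1 at 2.03 Å and N8-N2 at 2.37 Å at the transition state. For scale, the finished ring has C4-C1 at 1.55 Å at the product end of the path and N8-N2 at 1.36 Å.

Which of the new bonds has come further? We read a C4-C1 bond order of 0.47 at the transition state and an N8-N2 bond order of 0.22. C4-C1 has made 48% of its change in bond order, and N8-N2 has made 20% of its change in bond order. Along the path N8-N2 lags behind C4-C1.

And the bonds that the two molecules bring with them? Here the saddle point has a C4-N6 bond order of 1.16 at the transition state, a C1-N2 bond order of 1.45 and an N6-N8 bond order of 2.38.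

Where does this structure stand between reactants and product? On average the two forming bonds stand at 34% of their change in bond order, and this is an early transition state. Does the path pause anywhere on its way to the ring? The path has a single stage.

Now we turn to energies, and the level is ωB97M-V/def2-TZVP//B3LYP-D3(BJ)/def2-SVP in the gas phase and the energies are given in electronic energy, unless something else is named; a barrier is counted from the separated molecules. Let us take the electrons next, starting from the frontier orbitals: the gap from the HOMO of partner A to the LUMO of partner B at B3LYP-D3(BJ)/def2-SVP, 4.5 eV, is smaller than the gap from the HOMO of partner B to the LUMO of partner A at B3LYP-D3(BJ)/def2-SVP, 5.0 eV. We can also follow the two atoms of the second contact. We set N8 with a charge of -0.18 e at the reactant end of the path beside N8 with a charge of -0.02 e at the transition state. On the other partner, we set N2 with a charge of -0.26 e at the reactant end of the path beside N2 with a charge of -0.35 e at the transition state.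

How high is the climb? The calculation arrives at a barrier in electronic energy above the separated molecules at ωB97M-V/def2-TZVP//B3LYP-D3(BJ)/def2-SVP in the gas phase that comes to 15.4 kcal/mol.

What is the price of bending the partners, and what comes back from their contact? In the computed breakdown, the 19.7 kcal/mol of electronic energy to distort partner A, the 12.4 kcal/mol of electronic energy to distort partner B and the electronic interaction energy of -20.1 kcal/mol between them add up to the barrier of 12.0 kcal/mol in electronic energy above the separated molecules at B3LYP-D3(BJ)/def2-SVP in the gas phase.

Where does the step end? It ends with a -29.9 kcal/mol reaction energy in electronic energy between the separate, relaxed molecules of the two sides at ωB97M-V/def2-TZVP//B3LYP-D3(BJ)/def2-SVP in the gas phase.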